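`[O:4]=[CH2:1].C[C:3](=O)[NH2:8]`

Two bonds have to be made and one has to be broken. C1-N8 forms, C3-O4 forms, and C3-N8 breaks. The partners are formaldehyde, `[O:4]=[CH2:1]`, and acetamide, `C[C:3](=O)[NH2:8]`; the product is `C[C:3](=O)[O:4][CH2:1][NH2:8]`. Read off the drawn structures, the carbonyl group of formaldehyde is inserted between the acyl carbon and the amino group. O4 ends up bonded to C3, and C1 ends up bonded to N8. C1-O4 is drawn double in the aldehyde and drops to a single bond in the product. At the saddle point the reacting atoms C1, O4, C3 and N8 form a ring of four atoms.

What has to be known about such a step? To begin with, how high the saddle point lies above the two molecules. A sceptic then asks a further question: how does that height move when the same structures are judged by other levels? Before any energy can be read, its convention has to be fixed: unless something else is named, an energy here is an electronic energy at B3LYP-D3(BJ)/def2-SVP in the gas phase, and a barrier is counted from the separated molecules. The saddle point and the minima on both sides were optimised there, and every other level is a single point on those geometries.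

Start with the geometry's own level and ask what its dispersion term does to the height. The calculation gives a plain reply: at B3LYP-D3(BJ)/def2-SVP, in electronic energy, the D3(BJ) dispersion term lowers the barrier, counted from the separated molecules, by 4.0 kcal/mol.

Next comes the move to the two levels with the other basis set. What does each of them do to the barrier? For one of them the calculation finds that, in electronic energy in the gas phase, the change from B3LYP-D3(BJ)/def2-SVP to M06-2X/def2-TZVP//B3LYP-D3(BJ)/def2-SVP raises the barrier, counted from the separated molecules, by 1.3 kcal/mol. For the other it finds that, in electronic energy in the gas phase, the change from B3LYP-D3(BJ)/def2-SVP to ωB97M-V/def2-TZVP//B3LYP-D3(BJ)/def2-SVP raises the barrier, counted from the separated molecules, by 1.2 kcal/mol.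

Shifts alone leave the heights themselves open, and a barrier is always quoted at some named level. What are the four values? According to the calculation, on the geometries optimised at B3LYP-D3(BJ)/def2-SVP, the saddle point's and those of the minima on both sides, the barrier in electronic energy above the separated molecules in the gas phase comes to 31.9 kcal/mol at B3LYP-D3(BJ)/def2-SVP, 35.9 kcal/mol at B3LYP/def2-SVP, 33.2 kcal/mol at M06-2X/def2-TZVP and 33.1 kcal/mol at ωB97M-V/def2-TZVP.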